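In `[CH:3]#[N+:4][O-:1]` the carbon C3 bears one hydrogen and is joined to N4, which carries the formal positive charge, while O1 carries the negative one. In `CC(=O)/[CH:6]=[CH:5]/C(C)C` the alkene carbon C6 stands next to the acetyl group and C5 bears the isopropyl group. The product `CC(=O)[C@H:6]1[CH:3]=[N:4][O:1][C@@H:5]1C(C)C` is a ring of five atoms as drawn. C3-C6 forms and O1-C5 forms, both in the same step. C3-N4 drops to a double bond, and C6-C5 drops to a single bond.

From the structures one would expect a quick addition. The forecaster reasoned that two new sigma bonds should be paid for by one pi bond on each partner. It reasoned that the acetyl group should help the carbon end of the dipole attach at C6. The forecaster thought that substituents on both alkene carbons should make the approach harder than for a terminal alkene, and it expected the climb to stay within the usual range for additions of this kind. For the reaction energy the forecaster expected a strong release, and it thought that lost conjugation and the closed ring should take back only a small part.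

For the energies one convention applies: what follows is electronic energy at ωB97M-V/def2-TZVP on geometries from B3LYP-D3(BJ)/def2-SVP in the gas phase wherever nothing else is named, with each barrier counted from the separated molecules. The saddle point, whose reacting atoms form a ring of five atoms with the enone s-trans, lies at an 11.9 kcal/mol barrier in electronic energy above the separated molecules at ωB97M-V/def2-TZVP//B3LYP-D3(BJ)/def2-SVP in the gas phase. On the height of this climb, the blind forecast of 11.5 kcal/mol for the barrier in electronic energy above the separated molecules at ωB97M-V/def2-TZVP//B3LYP-D3(BJ)/def2-SVP in the gas phase came out 0.4 kcal/mol too low, which counts as a hit. The product side is reached with a reaction energy in electronic energy between the separate, relaxed molecules of the two sides at ωB97M-V/def2-TZVP//B3LYP-D3(BJ)/def2-SVP in the gas phase that comes to -47.6 kcal/mol. The blind forecast of -40.0 kcal/mol for the reaction energy in electronic energy between the separate, relaxed molecules of the two sides at ωB97M-V/def2-TZVP//B3LYP-D3(BJ)/def2-SVP in the gas phase came out 7.6 kcal/mol too high.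

The same saddle point can be quoted in other kinds of energy. With the vibrations in their ground states counted, the calculation finds a 13.2 kcal/mol barrier in electronic energy with zero-point energy above the separated molecules at ωB97M-V/def2-TZVP//B3LYP-D3(BJ)/def2-SVP in the gas phase. For the thermal step that comes next, going from electronic energy to enthalpy at B3LYP-D3(BJ)/def2-SVP in the gas phase moves the barrier, counted from the separated molecules, by 0.4 kcal/mol, which counts as about the same. Next, the step has a 24.4 kcal/mol barrier in free energy (harmonic, 1 atm) above the separated molecules at ωB97M-V/def2-TZVP//B3LYP-D3(BJ)/def2-SVP in the gas phase. The free energy of activation is the free-energy difference between the saddle point and the starting molecules at a given temperature and standard state, and it is the quantity that enters a rate expression. As to the size of that change, going from electronic energy to free energy (harmonic, 1 atm) at B3LYP-D3(BJ)/def2-SVP in the gas phase raises the barrier, counted from the separated molecules, by 12.5 kcal/mol. Treating the low modes differently leads to a 24.8 kcal/mol barrier in free energy (low modes after Grimme, 1 atm) above the separated molecules at ωB97M-V/def2-TZVP//B3LYP-D3(BJ)/def2-SVP in the gas phase. Changing the standard state as well leaves a 22.9 kcal/mol barrier in free energy (low modes after Grimme, 1 M) above the separated molecules at ωB97M-V/def2-TZVP//B3LYP-D3(BJ)/def2-SVP in the gas phase.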